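Which bonds have to be made and broken in `N#CC[N:2]=[N+:3]=[N-:6].C/[CH:1]=[CH:5]/C1CCC1>>C[C@@H:1]1[N:6]=[N:3][N:2](CC#N)[C@H:5]1C1CCC1`? Two bonds form, N2-C5 and N6-C1, and you can read them off the labels. Nothing breaks outright as drawn, yet C5-C1 drops to a single bond. N2-N3 drops to a single bond too.

Where does each nitrogen end up? N2 carries the cyanomethyl group and bonds to C5, the carbon with the cyclobutyl ring. N6, the terminal nitrogen, bonds to C1, the carbon with the methyl group. In the product, C1, C5, N2, N3 and N6 make up a ring of five atoms.

As drawn, from left to right, this step is a 1,3-dipolar cycloaddition of an azide to an alkene.

The saddle point and the minima on both sides were optimised at B3LYP-D3(BJ)/def2-SVP, and every other level you meet here is a single point on those geometries. Two questions are open. How high is the barrier at that level? And how far does the number differ at the others?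

The setting, unless another is named: electronic energy, B3LYP-D3(BJ)/def2-SVP, the gas phase, with a barrier measured from the separated molecules. Start with the level of the geometry: the calculation gives a 10.9 kcal/mol barrier at B3LYP-D3(BJ)/def2-SVP in the gas phase, in electronic energy, above the separated molecules. Now change the basis set, and on those same geometries you have a 9.4 kcal/mol barrier at B3LYP-D3(BJ)/6-31G(d)//B3LYP-D3(BJ)/def2-SVP in the gas phase, in electronic energy, above the separated molecules. A further level uses that same basis set. What does it give? On those geometries it brings an 18.0 kcal/mol barrier at B3LYP/6-31G(d)//B3LYP-D3(BJ)/def2-SVP in the gas phase, in electronic energy, above the separated molecules.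

And the energy between the two sides of the step? For the geometry's own level, you have a -33.6 kcal/mol reaction energy at B3LYP-D3(BJ)/def2-SVP in the gas phase, in electronic energy, between the separate, relaxed molecules of the two sides. On the same geometries, the level with the other basis set brings a -35.4 kcal/mol reaction energy at B3LYP-D3(BJ)/6-31G(d)//B3LYP-D3(BJ)/def2-SVP in the gas phase, in electronic energy, between the separate, relaxed molecules of the two sides. The remaining level brings a -26.4 kcal/mol reaction energy at B3LYP/6-31G(d)//B3LYP-D3(BJ)/def2-SVP in the gas phase, in electronic energy, between the separate, relaxed molecules of the two sides.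

Now for the shifts in the barrier, taken in the same order. First comes the level that differs in its basis set alone: set against B3LYP-D3(BJ)/def2-SVP, B3LYP-D3(BJ)/6-31G(d)//B3LYP-D3(BJ)/def2-SVP lowers the barrier, counted from the separated molecules, by 1.5 kcal/mol; both barriers are in electronic energy in the gas phase. And for the remaining level, set against B3LYP-D3(BJ)/def2-SVP, B3LYP/6-31G(d)//B3LYP-D3(BJ)/def2-SVP raises the barrier, counted from the separated molecules, by 7.1 kcal/mol; both barriers are in electronic energy in the gas phase.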